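`C[c:8]1[n:4][n:5][cH:11][n:3][n:9]1.C[C:6](C)=[CH2:7]>>C[C@:8]12[N:4]=[N:5][C@H:11]([N:3]=[N:9]1)[CH2:7][C:6]2(C)C`

`C[c:8]1[n:4][n:5][cH:11][n:3][n:9]1.C[C:6](C(F)(F)F)=[CH2:7]>>C[C@:8]12[N:4]=[N:5][C@H:11]([N:3]=[N:9]1)[CH2:7][C@:6]2(C)C(F)(F)F`

Read from left to right, both reactions drawn here are of one class: each is a Diels-Alder reaction of an azine with an alkene or allene.

One group separates the two drawings: C6 of the alkene carries two methyl groups in the methyl member, and one methyl group and one trifluoromethyl group in the trifluoromethyl member. The azine is the same molecule in both, a six-membered ring of four nitrogens and two carbons, with a methyl group on C8 and a hydrogen on C11. C8 and C11 lie opposite each other in the ring, with N4 and N5 on one side and N9 and N3 on the other. The alkene has its double bond at C6-C7, and C7 is a bare methylene end. In both reactions two bonds form, C8-C6 and C11-C7, and no bond is drawn as breaking. C6-C7 drops to a single bond. N4-N5 and N9-N3 each rise to a double bond, while C8-N4, C8-N9, N5-C11 and N3-C11 each drop to a single bond. The changed group sits directly on C6, an atom that gains a bond. Each product is a bicyclic cage with C8 and C11 as bridgeheads, linked by three two-atom bridges: N4-N5, N9-N3 and C7-C6. The changed group stays on C6, and the methyl group of the azine stays on C8.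

The barriers are given in electronic energy, in the gas phase; the two barriers have the same kind of zero: the separated molecules; the geometries come from B3LYP-D3(BJ)/def2-SVP for both levels; which barrier is the lower is said only for gaps over 1.0 kcal/mol.

The barriers at B3LYP/def2-SVP are 21.5 kcal/mol for the methyl member and 24.7 kcal/mol for the trifluoromethyl member: the two lie 3.2 kcal/mol apart, and the methyl member has the lower barrier.

For the methyl member the barrier at B3LYP-D3(BJ)/def2-SVP is 10.6 kcal/mol, for the trifluoromethyl member it is 13.7 kcal/mol; the methyl member's is the lower by 3.1 kcal/mol.

The methyl member's barrier moves by -10.9 kcal/mol from B3LYP/def2-SVP to B3LYP-D3(BJ)/def2-SVP, the trifluoromethyl member's by -11.0 kcal/mol; the gap between the two, counted as the trifluoromethyl member's barrier less the methyl member's, changes from +3.2 kcal/mol to +3.1 kcal/mol, by 0.1 kcal/mol.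

With 319 pairs of 277 reactions of this class counted, barriers move by 10.9 kcal/mol in the median, gaps by 0.9 kcal/mol, each taken without its sign; in eight of ten pairs the gap moves by 2.1 kcal/mol at most; the order that is called at B3LYP/def2-SVP, in 210 pairs, stands at B3LYP-D3(BJ)/def2-SVP in 143, is turned round in 3 and is too close to call in 64; this pair is one of those counted.

As for a further pair of this class, the estimate of the gap at B3LYP-D3(BJ)/def2-SVP is the gap at B3LYP/def2-SVP, to within 2.1 kcal/mol in eight cases of ten; a single barrier is another matter: its median move, 10.9 kcal/mol, is at least twice the gap's, 0.9 kcal/mol; none of these numbers says how accurate either level is.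

This pair's gap moves by 0.1 kcal/mol, within the allowance of 2.1 kcal/mol; the order of the two holds, with the methyl member the lower at B3LYP/def2-SVP as at B3LYP-D3(BJ)/def2-SVP.

How often such an estimate holds was counted on some computed cases of the class; for further cases it may hold less often.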